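A: The reactant is a bicycle: a five-membered ring that holds a ketone and an ether oxygen, fused to a cyclopropane. The whole step, with labels, is `O=C1C[O:9][C@H:5]2C[C@@H:7]12>>O=C1C[O+:9]=[C-:5]C[CH2:7]1`. O9 is the ether oxygen. C5 is the fusion carbon next to it and carries H5. C7 is the other fusion carbon, and it sits beside the carbonyl carbon.

B: And the product as drawn?

A: A single six-membered ring. The ketone is still there. O9 now has a formal positive charge and a double bond to C5, and C5 has a formal negative charge and no hydrogen.

B: Then which bonds change?

A: C5-C7, the bond shared by the two rings, breaks, and the bicycle opens into the one ring. C5-H5 breaks. C7-H5 forms. The hydrogen goes from one fusion carbon to its neighbour. O9-C5 rises to a double bond.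

B: At the saddle point C5, C7 and H5 make a three-membered ring, and O9-C5 lies outside it. How do the orders of these bonds run along the path?

A: In the order reactant end of the path, transition state, product end, the bonds that change have these Wiberg orders (IAO basis, at B3LYP-D3(BJ)/def2-SVP): C7-H5 0.01, 0.47, 0.92; C5-H5 0.93, 0.43, 0.00; C5-C7 0.93, 0.44, 0.03; O9-C5 0.97, 1.17, 1.49.

B: Three bonds form or break. Which of them has come furthest at the saddle point?

A: On that point, the bonds that form or break have come about equally far at the transition state: between 50% and 54% of their change in bond order.

B: Is there one figure for that evenness?

A: Yes, the synchronicity at the transition state is 0.98: it is counted only over the bonds that form or break (C7-H5, C5-H5 and C5-C7), not over those that only change their order, and 1 would mean that all of them have gone through the same share of their change in bond order.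

B: The drawing puts formal charges on O9 and C5 in the product. What do the computed charges on the four named atoms look like?

A: Atom by atom, the IAO charge, at B3LYP-D3(BJ)/def2-SVP, in e at the reactant end of the path, then at the transition state, then at the product end: O9 -0.38, -0.31, -0.22; C5 0.09, 0.00, 0.00; H5 0.15, 0.18, 0.16; C7 -0.21, -0.23, -0.31.

B: Does any one atom stand out on the climb?

A: In the calculation, no labelled atom's charge moves by as much as 0.10 e on the way to the transition state.

B: And how does the change in charge divide between the two sides of the saddle point?

A: For the four atoms, about half of the shift in charge on the named atoms is done by the transition state.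

B: What is left is the height. How high is the climb from the bicycle to that three-membered ring of C5, C7 and H5?

A: The calculation gives a barrier of 63.3 kcal/mol in electronic energy above the minimum at the reactant end of the path at ωB97M-V/def2-TZVP//B3LYP-D3(BJ)/def2-SVP in the gas phase.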